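The bonds to make and break stand in `C=[C:4](N)[N:6](N)[C:1](=O)[O:2]C>>C=[C:4](N)[O:2]C.N[N:6]=[C:1]=O`: C4-O2 forms, N6-C4 breaks and C1-O2 breaks. N6-C1 rises to a double bond. That makes one bond formed and two broken.

I read the reactant atom by atom. C4 carries the methylene end, an amino group and N6. N6 carries a second amino group and C1. C1 is the carbonyl carbon, and O2 links it to a methyl group. On the right of the arrow, O2 and its methyl group sit on C4. N6 stays with C1 and its oxygen, and it keeps its amino group. So one molecule becomes two.

At the saddle point the reacting atoms form a ring of four atoms: C4, N6, C1 and O2. I take that saddle point and the minima on both sides as optimised at B3LYP-D3(BJ)/def2-SVP. Every other level is a single point on those geometries: B3LYP/def2-SVP, M06-2X/def2-TZVP and ωB97M-V/def2-TZVP.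

What stays open? How high is this barrier? What does each of the other levels give for it? What reaction energy goes with each level? How far does each number lie from the one at the geometry's own level?

Now I need energies. Barriers are counted from the minimum at the reactant end of the path; unless something else is named they are given in electronic energy, in the gas phase, at B3LYP-D3(BJ)/def2-SVP. I start from the optimised path, which carries a 75.6 kcal/mol barrier in electronic energy above the minimum at the reactant end of the path at B3LYP-D3(BJ)/def2-SVP in the gas phase. Taking the single points in turn, I write down a 76.4 kcal/mol barrier in electronic energy above the minimum at the reactant end of the path at B3LYP/def2-SVP//B3LYP-D3(BJ)/def2-SVP in the gas phase. Next stands a 78.7 kcal/mol barrier in electronic energy above the minimum at the reactant end of the path at M06-2X/def2-TZVP//B3LYP-D3(BJ)/def2-SVP in the gas phase. Then comes a 77.0 kcal/mol barrier in electronic energy above the minimum at the reactant end of the path at ωB97M-V/def2-TZVP//B3LYP-D3(BJ)/def2-SVP in the gas phase.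

Now the reaction energy, in the same order of levels. The optimised path has a 24.6 kcal/mol reaction energy in electronic energy between the minima at the two ends of the path at B3LYP-D3(BJ)/def2-SVP in the gas phase. I note a 24.4 kcal/mol reaction energy in electronic energy between the minima at the two ends of the path at B3LYP/def2-SVP//B3LYP-D3(BJ)/def2-SVP in the gas phase. Next stands a 25.0 kcal/mol reaction energy in electronic energy between the minima at the two ends of the path at M06-2X/def2-TZVP//B3LYP-D3(BJ)/def2-SVP in the gas phase. Then comes a 25.5 kcal/mol reaction energy in electronic energy between the minima at the two ends of the path at ωB97M-V/def2-TZVP//B3LYP-D3(BJ)/def2-SVP in the gas phase.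

Now the shifts of the barrier, level by level. I begin with the dispersion term: at B3LYP-D3(BJ)/def2-SVP, in electronic energy, the D3(BJ) dispersion term moves the barrier, counted from the minimum at the reactant end of the path, by 0.8 kcal/mol, which counts as about the same. I keep to my order and take the next level. Set against B3LYP-D3(BJ)/def2-SVP, M06-2X/def2-TZVP//B3LYP-D3(BJ)/def2-SVP raises the barrier, counted from the minimum at the reactant end of the path, by 3.1 kcal/mol, both in electronic energy in the gas phase. One level remains. Set against B3LYP-D3(BJ)/def2-SVP, ωB97M-V/def2-TZVP//B3LYP-D3(BJ)/def2-SVP raises the barrier, counted from the minimum at the reactant end of the path, by 1.4 kcal/mol, both in electronic energy in the gas phase.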